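The opening thought on seeing `C[CH:9]=[CH2:1].C[N:5](N)[C:4](=O)O>>C[CH:9]([CH2:1][C:4](=O)O)[N:5](C)N` concerns the bonds that must change. Partner A is `C[N:5](N)[C:4](=O)O`, which bears C4 and N5, and partner B is `[CH2:1]=[CH:9]C`, which bears C1 and C9. In partner A, N5 carries a methyl group and an amino group and is joined to C4, the carbon of the carboxyl group. In partner B, C1 is the terminal methylene end of the double bond, and C9 carries the methyl group. Two bonds must form, C4-C1 and N5-C9, and one must break, N5-C4, while C9-C1 drops to a single bond. In `C[CH:9]([CH2:1][C:4](=O)O)[N:5](C)N`, C1 carries the carboxyl group, and C9 carries N5 with its methyl and amino groups. The carboxyl group stays whole throughout.

The forecaster pictured one concerted four-centre addition of partner A across the double bond of partner B. The forecaster reasoned that moving a carbon fragment through such a four-membered arrangement would be awkward. It argued that the orbitals could not line up well for a suprafacial course. The forecaster concluded that this awkwardness would drive the barrier up. Donation from N5 into C4 should stiffen N5-C4 in the reactant. The lone pair on N5 should become available for C9 only once that donation was lost. The forecaster inferred that a low-energy asynchronous channel would be lacking, and that the transition state should lie near the middle of the path. The breaking N5-C4 bond should be stretched well past its normal length at that point. The forming N5-C9 bond should still be long there. The forecaster judged that the geometry would look neither like the reactant nor like the product.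

Energy is the next question. Unless something else is named, an energy here is an electronic energy at ωB97M-V/def2-TZVP on geometries from B3LYP-D3(BJ)/def2-SVP in the gas phase, and a barrier is counted from the complex of the two partners. The ascent from the complex to the saddle point comes with a barrier in electronic energy above the complex of the two partners at ωB97M-V/def2-TZVP//B3LYP-D3(BJ)/def2-SVP in the gas phase that comes to 56.2 kcal/mol. The blind forecast of 50.0 kcal/mol for the barrier in electronic energy above the complex of the two partners at ωB97M-V/def2-TZVP//B3LYP-D3(BJ)/def2-SVP in the gas phase came out 6.2 kcal/mol too low. Across the whole step, the energy balance is a reaction energy in electronic energy between the minima at the two ends of the path at ωB97M-V/def2-TZVP//B3LYP-D3(BJ)/def2-SVP in the gas phase that comes to -8.0 kcal/mol. Along the path the bonds change in one stage.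

Three distances describe the saddle point, and the contact to C9 comes up for inspection here. The optimised structure has N5-C9 measuring 2.01 Å at the transition state, set against N5-C9 measuring 1.47 Å at the product end of the path. The blind forecast of 2.10 Å for N5-C9 at the transition state came out 0.09 Å too long, which counts as a hit. The breaking bond is the next distance, and the calculation has N5-C4 measuring 1.56 Å, set against N5-C4 measuring 1.36 Å at the reactant end of the path. The blind forecast of 2.00 Å for N5-C4 at the transition state came out 0.44 Å too long. The carbon-carbon contact completes the set, with C4-C1 measuring 1.99 Å, set against C4-C1 measuring 1.51 Å at the product end of the path.

Electron distribution and bond strength are the remaining matters, and here the bond orders are of Wiberg's kind, in the IAO basis and the charges are IAO charges, at B3LYP-D3(BJ)/def2-SVP. Between the two molecules, partner A has taken up 0.07 e of charge at the transition state, and partner B has given up 0.07 e of charge at the transition state. The terminal alkene carbon has a charge of -0.31 e on C1 at the reactant end of the path, and a charge of -0.42 e on C1 at the transition state. Its neighbour has a charge of -0.11 e on C9 at the reactant end of the path, and a charge of 0.04 e on C9 at the transition state. The saddle point itself has C4-C1 with a bond order of 0.44 and N5-C9 with a bond order of 0.41. The bond order of C4-C1 at the transition state, 0.44, and that of N5-C9, 0.41, are about the same. The remaining bonds appear as N5-C4 with a bond order of 0.79 at the transition state and C9-C1 with a bond order of 1.30. Measured along the path, C4-C1 has made 46% of its change in bond order, N5-C9 has made 41% of its change in bond order, and N5-C4 has made 34% of its change in bond order. Over the set, the three forming and breaking bonds have made 40% of their change in bond order on average. As to the place of the saddle point on the path, the blind forecast that the transition state would be central holds: this is a central transition state.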